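What the forecaster could see was a pair of drawn structures, the bonds that change between them, and the name of the method; what it could not see was any energy, length or bond order. The reactant `O=C1[C:1](=O)[O:7][CH:3]1[NH2:6]` is a ring of four atoms as drawn. C3 carries the amino nitrogen N6 and is joined to the ring oxygen O7, which in turn is joined to the ester carbon C1. The product `O=C([C:1](=O)[NH2:6])[CH:3]=[O:7]` is an open chain. On the way, C1-N6 forms, C1-O7 breaks, C3-N6 breaks, and C3-O7 rises to a double bond. The amino group thus moves from C3 to C1 while the ring opens, and the reacting atoms C1, O7, C3 and N6 make up a ring of four atoms at the saddle point.

The forecaster reasoned that the nitrogen would have to bridge C1 and C3 in a cramped arrangement while still attached to C3. It thought that this approach would cost angular distortion. Against that cost, the forecaster argued that the amino lone pair should be a good nucleophile. It reasoned that the neighbouring ketone group would activate C1, and that the ester bond from C1 to O7 should be weak and ready to break. The forecaster expected the step to release energy through ring opening and through the exchange of an ester for an amide. Weighing the awkward geometry against that driving force, the forecaster expected a barrier of middling height. For the geometry, it expected the new bond to nitrogen to be partly made and the bond to oxygen to be stretched to the same length. The forecaster thought that the energy release would push the saddle point toward the reactant side, but that the bridging arrangement should be largely developed by the time O7 leaves. It concluded that the transition state would be central.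

The optimised saddle point can be taken bond by bond, beginning with the new bond to nitrogen. The calculation places C1-N6 at 1.96 Å at the transition state, against C1-N6 at 1.36 Å at the product end of the path. The blind forecast of 1.85 Å for C1-N6 at the transition state is 0.11 Å shorter than the calculated value and counts as a hit. The ring bond to oxygen starts from C1-O7 at 1.36 Å at the reactant end of the path, and the saddle point has C1-O7 at 2.29 Å at the transition state. On this second distance, the forecast of 1.85 Å for C1-O7 is 0.44 Å shorter than the calculated value. The old bond of the amino group is found as C3-N6 at 1.39 Å at the reactant end of the path and as C3-N6 at 1.49 Å at the transition state. The structure has a single imaginary frequency of 162i cm-1, and of the stretching of the three forming and breaking bonds in the imaginary mode, C1-N6 makes up 75%.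

Lengths alone do not say how much of each bond remains. For that question, bond orders are Wiberg bond orders in the IAO basis and charges are IAO charges, at B3LYP-D3(BJ)/def2-SVP. On this measure, C1-N6 stands at 33% of its change in bond order at the transition state, while C1-O7 stands at 81% of its change in bond order. The nitrogen bridge is thus less developed by the time O7 leaves than the forecaster expected. For the bond that the amino group gives up, C3-N6 stands at 23% of its change in bond order. As a comparison of the two breaking bonds, the bond order of C1-O7 at the transition state, 0.21, is smaller than that of C3-N6, 0.89. Over the set, the three forming and breaking bonds have made 45% of their change in bond order on average at the transition state. The blind forecast that the transition state would be central holds: the transition state is central.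

There remains the height of the saddle point. As a convention, what follows is electronic energy at ωB97M-V/def2-TZVP on geometries from B3LYP-D3(BJ)/def2-SVP in the gas phase wherever nothing else is named, with each barrier counted from the minimum at the reactant end of the path. The two ends of the path are separated by a reaction energy of -5.9 kcal/mol in electronic energy between the minima at the two ends of the path at ωB97M-V/def2-TZVP//B3LYP-D3(BJ)/def2-SVP in the gas phase. Two other functionals were applied to the same geometries: one yields a 45.9 kcal/mol barrier in electronic energy above the minimum at the reactant end of the path at B3LYP-D3(BJ)/def2-SVP in the gas phase. The other yields a 50.3 kcal/mol barrier in electronic energy above the minimum at the reactant end of the path at M06-2X/def2-TZVP//B3LYP-D3(BJ)/def2-SVP in the gas phase. At the reference level the computed result is a 48.7 kcal/mol barrier in electronic energy above the minimum at the reactant end of the path at ωB97M-V/def2-TZVP//B3LYP-D3(BJ)/def2-SVP in the gas phase. The blind forecast of 33.0 kcal/mol for the barrier in electronic energy above the minimum at the reactant end of the path at ωB97M-V/def2-TZVP//B3LYP-D3(BJ)/def2-SVP in the gas phase lies 15.7 kcal/mol under the calculated value.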